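The trifluoromethyl member: `C[C:2](=[O:4])[C:9](C(F)(F)F)=[C:7]=[O:6].[CH:3]#[CH:8]>>C[c:2]1[o:4][cH:3][cH:8][c:7](=[O:6])[c:9]1C(F)(F)F`

The 2-furyl member: `C[C:2](=[O:4])[C:9](c1ccco1)=[C:7]=[O:6].[CH:3]#[CH:8]>>C[c:2]1[o:4][cH:3][cH:8][c:7](=[O:6])[c:9]1-c1ccco1`

Taken from left to right as drawn, the one reaction is a [4+2] cycloaddition of an alpha-oxoketene with an alkyne to a 4H-pyran-4-one and so is the other.

The single change between the two structures is the group on C9: a trifluoromethyl group in the trifluoromethyl member, a 2-furyl group in the 2-furyl member. On the left-hand side of each reaction stand two molecules. One is a ketene whose C9 carries that group and also the carbonyl carbon C2, with its methyl group and its oxygen O4; C9 is doubly bonded to C7, which is doubly bonded to O6. The other is the alkyne, with carbons C3 and C8. On the right-hand side stands one molecule, built on a six-membered ring of C2, O4, C3, C8, C7 and C9. Two bonds are new in both members: O4-C3 and C7-C8. No bond is broken outright. O4-C2 drops to a single bond, C9-C7 drops to a single bond, and C2-C9 rises to a double bond. C3-C8, triple on the left-hand side, is double on the right-hand side. The changed group stands on C9 on both sides. C9 is itself an atom whose bonds change, and it stands next to C7, an end of the new bond C7-C8.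

Lower means further towards the negative; at 1.0 kcal/mol or less apart, two reaction energies are too close to call; what is compared throughout is the electronic reaction energy at B3LYP-D3(BJ)/def2-SVP; both reaction energies are defined alike: the difference between the separate, relaxed molecules of the two sides, with the left-hand side subtracted; in the solvent model no structure is relaxed again: reactants and products stand as optimised in the gas phase.

Taken in the gas phase, the reaction energy is -63.4 kcal/mol in the trifluoromethyl member's case and -68.0 kcal/mol in the 2-furyl member's: a difference of 4.6 kcal/mol, and the 2-furyl member lies lower.

The reaction energies in a conductor-like polarizable continuum model of toluene are -63.8 kcal/mol (the trifluoromethyl member) and -66.9 kcal/mol (the 2-furyl member); the 2-furyl member's reaction energy is the lower of the two, by 3.1 kcal/mol.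

On paper, the 2-furyl member's reaction forwards and the trifluoromethyl member's backwards add up to an exchange, whose energy is the 2-furyl member's reaction energy less the trifluoromethyl member's.

The step from the gas phase to the conductor-like model of toluene changes the reaction energy of the trifluoromethyl member by -0.4 kcal/mol and that of the 2-furyl member by +1.1 kcal/mol; the difference was -4.6 kcal/mol and becomes -3.1 kcal/mol: a change of 1.5 kcal/mol.

In this class, where 333 pairs of 229 reactions are counted, a pair's difference changes by a median of 0.2 kcal/mol, against 0.6 kcal/mol for a reaction energy alone, both as sizes; in eight pairs out of ten the change is 0.5 kcal/mol or less; a lower member is named in the gas phase in 217 pairs; in the conductor-like model of toluene that member stays lower in 207, gives way in none, and the call is too close in 10; that count includes this pair.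

On a further pair from this class, no correction is applied: the difference in the gas phase is taken over in the conductor-like model of toluene, and eight times out of ten that misses by 0.5 kcal/mol or less; of the 217 ranked pairs the ranking survives in 207; single reaction energies are shifted at least twice as much, 0.6 kcal/mol against 0.2 kcal/mol in the median; agreement between the two settings is counted; the accuracy of the continuum model is a separate matter.

For this pair the rule is off by 1.5 kcal/mol, a miss outside the 0.5 kcal/mol that covers eight pairs in ten; and the 2-furyl member keeps the lower reaction energy from the gas phase to the conductor-like model of toluene.

How often such an estimate holds was counted on some computed cases of the class; for further cases it may hold less often.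

On the same geometries the more reliable ωB97M-V/def2-TZVP gives gas-phase reaction energies of -56.4 kcal/mol for the trifluoromethyl member and -59.5 kcal/mol for the 2-furyl member.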